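On seeing `Fc1ccccc1[S@@:7]([S:5][CH3:6])=[O:2]>>[CH2:6]=[S:5].Fc1ccccc1[S:7][OH:2]`, the forecaster pictured O2 on S7 reaching over to pull H6 off C6. The step drawn here, read from left to right, is a syn elimination of a thiosulfinate over five centres, giving a thiocarbonyl compound and a sulfenic acid.

Reading the drawing: S7 bears the fluorophenyl ring, O2 and S5, and S5 bears the methyl carbon C6. H6-O2 forms, H6-C6 and S5-S7 break, C6-S5 rises to a double bond, and S7-O2 drops to a single bond.

The forecaster reasoned that the hydrogen transfer and the sulfur-sulfur cleavage would have to run together. It thought of O2 as an internal base and of S5-S7 as the leaving link. The forecaster judged the sulfinyl oxygen a decent proton acceptor. It argued that the long sulfur bonds should let the oxygen reach H6 easily. The fluorine-bearing ring was thought to weaken the base a little and to help the departing sulfur fragment, and the forecaster assumed that the two effects would roughly cancel. The forecaster argued that C6 would bring no stabilizing substituent. It inferred that the new double bond would gain no conjugation. It expected the thiocarbonyl product to be rather unstable. It reasoned that this would push the step uphill and the transition state toward the product side.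

The barrier should pay for a carbon-hydrogen bond broken on what the forecaster mistook for an unactivated methyl, which is in fact somewhat activated by the adjacent sulfur, and it should pay for a weak product fragment as well. From these two costs the forecaster guessed a figure. The hydrogen should stand nearer O2 than C6 at the transition state. The forecaster expected H6-C6 to be stretched and H6-O2 to be already short, and it gave a length for each. The forecaster concluded that the transition state would be late because the whole step would run uphill.

Now the computed geometry, beginning at the carbon end of the hydrogen's path. The optimised structures have H6-C6 measuring 1.10 Å at the reactant end of the path and H6-C6 measuring 1.41 Å at the transition state. The forecast of 1.38 Å for H6-C6 came out 0.03 Å too short, which counts as a hit.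

The oxygen end comes next, with H6-O2 measuring 1.20 Å. The forecast of 1.22 Å for H6-O2 came out 0.02 Å too long, which counts as a hit. The path ends with H6-O2 measuring 0.99 Å at the product end of the path.

For the sulfur-sulfur bond the calculation has S5-S7 measuring 2.22 Å at the reactant end of the path and S5-S7 measuring 2.60 Å at the transition state.

Energies now. Unless something else is named, barriers are counted from the minimum at the reactant end of the path and given in electronic energy, in the gas phase, at ωB97M-V/def2-TZVP//B3LYP-D3(BJ)/def2-SVP. The whole step comes with a reaction energy that comes to 22.0 kcal/mol in electronic energy between the minima at the two ends of the path at ωB97M-V/def2-TZVP//B3LYP-D3(BJ)/def2-SVP in the gas phase. Getting over the saddle point is the next question, and the calculation answers with a barrier that comes to 29.3 kcal/mol in electronic energy above the minimum at the reactant end of the path at ωB97M-V/def2-TZVP//B3LYP-D3(BJ)/def2-SVP in the gas phase. The blind forecast of 31.0 kcal/mol for the barrier in electronic energy above the minimum at the reactant end of the path at ωB97M-V/def2-TZVP//B3LYP-D3(BJ)/def2-SVP in the gas phase came out 1.7 kcal/mol too high, which counts as a hit.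

Last, the character of the saddle point. Bond orders are Wiberg bond orders in the IAO basis and charges are IAO charges, at B3LYP-D3(BJ)/def2-SVP. The three drawn bonds carry an H6-O2 bond order of 0.48 at the transition state, an H6-C6 bond order of 0.41 and an S5-S7 bond order of 0.39. The bond order of H6-C6 at the transition state, 0.41, and that of S5-S7, 0.39, are about the same. The carbon-sulfur link has a C6-S5 bond order of 1.42 at the transition state.

For the charges, the migrating hydrogen has 0.16 e on H6 at the reactant end of the path and 0.25 e on H6 at the transition state. The oxygen has -0.81 e on O2 at the reactant end of the path and -0.64 e on O2 at the transition state. The sulfur that keeps the oxygen has 0.98 e on S7 at the reactant end of the path and 0.71 e on S7 at the transition state.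

The path has a single stage, and along the path H6-C6 and H6-O2 change together. H6-O2 has covered 59% of the way to its product bond order at the transition state; H6-C6 has covered 60% of the way to its product bond order; S5-S7 has covered 57% of the way to its product bond order. At the transition state, H6-O2, H6-C6 and S5-S7 are about equally far along. On average the three forming and breaking bonds stand at 59% of their change in bond order at the transition state. The blind forecast that the transition state would be late does not hold: the saddle point is central.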